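In `O=[C:1]1[C@@H:2]2[C:8](C(F)(F)F)=[CH:6][C@H:4]([O:10]1)[CH:3]=[C:9]2C(F)(F)F>>O=[C:1]=[O:10].FC(F)(F)[c:8]1[cH:2][c:9](C(F)(F)F)[cH:3][cH:4][cH:6]1`, the bonds that have to be broken are C2-C1 and C4-O10, and none has to be made between atoms that stand apart on the reactant side. The step drawn here, read from left to right, is a retro-Diels-Alder loss of carbon dioxide from the bicyclic adduct of a 2-pyrone and an alkyne. The reactant `O=[C:1]1[O:10][C@H:4]2[CH:6]=[C:8](C(F)(F)F)[C@@H:2]1[C:9](C(F)(F)F)=[CH:3]2` is a bridged bicyclic lactone whose carbocycle has six members. C2 and C4 are its bridgeheads, and each carries one hydrogen. One bridge is the lactone unit: C1 bears the carbonyl oxygen and is bonded to C2, and the ring oxygen O10 joins C1 to C4. Another bridge consists of C8 and C6, joined by a double bond, with C8 bonded to C2 and C6 bonded to C4. The remaining bridge consists of C9 and C3, also joined by a double bond, with C9 bonded to C2 and C3 bonded to C4. C8 and C9 each bear a trifluoromethyl group, while C6 and C3 each carry one hydrogen. Two molecules stand on the product side. One is carbon dioxide, `O=[C:1]=[O:10]`, in which C1 holds O10 and the former carbonyl oxygen. The other is `FC(F)(F)[c:8]1[cH:6][cH:4][cH:3][c:9](C(F)(F)F)[cH:2]1`, a benzene ring built from both bridgeheads and both carbon bridges, with C2 between the two carbons that bear trifluoromethyl groups. O10-C1 rises to a double bond. C2-C8, C2-C9, C6-C4 and C4-C3, drawn single in the reactant, gain double-bond character in the benzene ring. C8-C6 and C9-C3, drawn double in the reactant, become bonds of that ring. Both levels are run on one set of geometries, from B3LYP-D3(BJ)/def2-SVP; the energies are electronic, in the gas phase; reaction energies are differences between the separate, relaxed molecules of the two sides. For this step the calculation gives a reaction energy of -48.3 kcal/mol at M06-2X/def2-TZVP and of -45.5 kcal/mol at ωB97M-V/def2-TZVP, a shift of +2.8 kcal/mol. In this class, with 367 steps counted, shifts run from +2.4 kcal/mol to +3.2 kcal/mol in eight cases of ten, with a median of +2.7 kcal/mol; this step, one of those counted, lies inside that span. On a further step of the class, add 2.7 kcal/mol to its reaction energy at M06-2X/def2-TZVP to estimate the one at ωB97M-V/def2-TZVP, allowing 0.5 kcal/mol, that span's farthest reach from its median; that margin is on the change of level alone. This step by the rule: -48.3 kcal/mol plus 2.7 kcal/mol comes to -45.6 kcal/mol; the value computed at ωB97M-V/def2-TZVP is -45.5 kcal/mol; the two values lie 0.1 kcal/mol apart, inside the margin.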